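The bonds to be made and broken are read from the labelled reaction `O=[C:3]([N:4]=[N+:8]=[N-:2])[C:7]1(c2cccc(F)c2)CCC1>>[N:2]#[N:8].O=[C:3]=[N:4][C:7]1(c2cccc(F)c2)CCC1`: C7-N4 forms, C7-C3 breaks and N4-N8 breaks. As drawn, from left to right, this step is a Curtius rearrangement.

The reactant is an acyl azide. Its carbonyl carbon, C3, is bonded to oxygen, to N4 and to C7. N4 heads the azide chain, which runs on through N8 to the terminal N2 and is drawn with two double bonds, a formal positive charge on N8 and a formal negative charge on N2. C7 is a ring atom of a cyclobutane, and its two neighbours in that ring are methylene groups. C7 also bears a phenyl ring, which carries a fluorine atom meta to the bond to C7.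

Two molecules stand on the product side. One is dinitrogen, built from N8 and N2 alone and drawn without formal charges: N8-N2, drawn double in the azide, rises to a triple bond. The other is an isocyanate. In it C3-N4, drawn single in the azide, rises to a double bond, which gives C3 a double bond to each of its two neighbours. C7 passes from C3 to N4, and N4 now has C7 as its second neighbour. The cyclobutane carbon that bears the phenyl ring is therefore attached through nitrogen on the product side and through carbon on the reactant side.

Each reaction energy is taken between the separate, relaxed molecules of the two sides; both levels are run on one set of geometries, from B3LYP-D3(BJ)/def2-SVP; electronic energies in the gas phase are used throughout. The reaction energy of this step is -46.9 kcal/mol at B3LYP/def2-SVP, -43.5 kcal/mol at B3LYP-D3(BJ)/def2-SVP; that is a shift of +3.4 kcal/mol. Over 224 counted steps of this class, the same change of level shifts the reaction energy by +3.2 kcal/mol in the median, by +2.4 kcal/mol to +3.8 kcal/mol in eight of ten; this step is among those counted and lies inside that span. For a further step of this class, its reaction energy at B3LYP/def2-SVP plus 3.2 kcal/mol stands for the one at B3LYP-D3(BJ)/def2-SVP, usually to within 0.8 kcal/mol, as far as that span reaches from the median; it is the shift's spread that the margin measures: how near either level comes to the true value is another matter. Worked on this step, -46.9 kcal/mol plus 3.2 kcal/mol makes -43.7 kcal/mol; at B3LYP-D3(BJ)/def2-SVP the calculation gives -43.5 kcal/mol, 0.2 kcal/mol away, inside the margin.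

How often such an estimate holds was counted on some computed cases of the class; for further cases it may hold less often.

With the geometries unchanged, a better level, ωB97M-V/def2-TZVP, gives this step a reaction energy of -52.8 kcal/mol.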